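Which bonds change in this rearrangement, and what barrier does the calculation give for it?

The ring to start from has four atoms: at the saddle point of `[H]\N=[CH:7]/[C:8](=N\[H])/[N:6]=[CH:1]/C>>[H]/N=[CH:7]\[CH:1](C)[N:6]=[C:8]=N`, the reacting atoms C1, N6, C8 and C7 form it. A carbon-carbon bond forms, a carbon-carbon bond breaks, a carbon-nitrogen single bond becomes a double bond and a carbon-nitrogen double bond becomes a single bond: this pattern the step shares with the other members of its class, steps that start from one molecule, all from two public data sets, all recomputed at one level. Membership goes by the changing bonds and by which of them share an atom, not by what else the molecule bears; the largest member has 10 non-hydrogen atoms.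

Take the reactant atom by atom. It is one open chain. C1 carries a hydrogen and a methyl group and has a double bond to N6. N6 has a single bond to C8. C8 bears an imino group, drawn with a double bond to its nitrogen, and has a single bond to C7. C7 carries a hydrogen and an imino group of its own.

Now the labels can be put on the changes. C7-C1 forms and C8-C7 breaks. C8-N6 rises to a double bond and C1-N6 drops to a single bond. New in the product are the C7-C1 bond and a carbodiimide unit, in which C8 stands between N6 and the imino nitrogen with a double bond to each. C1 now bears a hydrogen, the methyl group, N6 and C7, and C7 bears C1, a hydrogen and its imino group.

The two barriers told here count from the minimum at the reactant end of the path; in this class one molecule passes through the saddle point; all at B3LYP-D3(BJ)/def2-SVP in the gas phase, the geometries and harmonic frequencies too. No vibration is ever at rest; what all of them keep at absolute zero is the zero-point energy, and its change enters the barrier. In electronic energy the barrier is 79.3 kcal/mol, with zero-point energy 76.6 kcal/mol: this step's correction comes to -2.7 kcal/mol. In the 139 steps counted for this class the median correction is -2.6 kcal/mol, four in five from -3.7 kcal/mol to -1.7 kcal/mol; this step's correction lies inside that range. On a further step of the class take 2.6 kcal/mol off the electronic barrier and keep a margin of 1.1 kcal/mol: that held in at least four of five counted steps. 79.3 kcal/mol less 2.6 kcal/mol leaves 76.7 kcal/mol; computed: 76.6 kcal/mol; the gap, 0.1 kcal/mol, lies inside the margin.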